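Student: How close can somebody come to the barrier and the transition state of this ring opening with nothing but the drawn structures?

Let us take it slowly, beginning with what the forecaster had to work with. It saw the reactant `CC1=NC2(CO2)C1` and the product `C=C(C)/N=C1\CO1`, the list of bonds that change, and the method to be used. It saw no energy, no length and no bond order.

The structures themselves say a good deal. In `C[C:3]1=[N:5][C:6]2(CO2)[CH2:7]1` a ring of four atoms holds C3, N5, C6 and C7. C3 carries a methyl group and is doubly bonded to N5. C6 is a spiro atom: it belongs to the four-membered ring and also to a three-membered ring with an oxygen atom in it. In the step, C6-C7 breaks and the four-membered ring opens to a chain. C3-C7 rises to a double bond, C3-N5 drops to a single bond, and C6-N5 rises to a double bond. The three-membered ring stays whole, and the new double bond at C6 points out of it.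

From this the forecaster reasoned as follows. It thought of the step as a ring opening in which the double bonds shift while the saturated carbon-carbon bond of the ring stretches. The cost was expected to lie in stretching that bond ahead of any payback from the new double bonds. The forecaster argued that a double bond pointing out of the three-membered ring would be an uncomfortable arrangement for C6. It reasoned that this burden would weigh on the product and not on the reactant, so the driving force should be reduced. A poorer driving force, the forecaster thought, should move the transition state toward the product side. The methyl group on C3 was expected to help the forming alkene somewhat. The forecaster concluded that the barrier should come out above that of an unburdened opening of this kind. It also expected C6-C7 to be stretched further at the crossing than in a plain opening.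

Now to the calculation, starting with geometry. The reacting atoms form a ring of four at the saddle point, and the calculation gives a single imaginary frequency of 602i cm-1. Along the path, the path runs in one stage. For the breaking bond the calculation gives C6-C7 measuring 1.54 Å at the reactant end of the path and then C6-C7 measuring 2.10 Å at the transition state. On that length: the forecast of 2.18 Å for C6-C7 is 0.08 Å longer than the calculated value and counts as a hit.

The next question is how high the crossing lies. A word on conventions belongs here: barriers are counted from the minimum at the reactant end of the path; unless something else is named they are given in electronic energy, in the gas phase, at ωB97M-V/def2-TZVP//B3LYP-D3(BJ)/def2-SVP. The calculation gives a 2.8 kcal/mol reaction energy in electronic energy between the minima at the two ends of the path at ωB97M-V/def2-TZVP//B3LYP-D3(BJ)/def2-SVP in the gas phase. For the climb it gives a 36.8 kcal/mol barrier in electronic energy above the minimum at the reactant end of the path at ωB97M-V/def2-TZVP//B3LYP-D3(BJ)/def2-SVP in the gas phase. On the barrier: the blind forecast of 38.0 kcal/mol for the barrier in electronic energy above the minimum at the reactant end of the path at ωB97M-V/def2-TZVP//B3LYP-D3(BJ)/def2-SVP in the gas phase lies 1.2 kcal/mol over the calculated value and counts as a hit.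

What remains is how far along the bonds are at the saddle point. For this, the charges are IAO charges and the bond orders are of Wiberg's kind, in the IAO basis, at B3LYP-D3(BJ)/def2-SVP. The calculation gives a C6-C7 bond order of 0.47 at the transition state, and C6-C7 has made 53% of its change in bond order. The other three ring bonds show a C3-C7 bond order of 1.36, a C3-N5 bond order of 1.46 and a C6-N5 bond order of 1.33. On the position of the transition state: the blind forecast that the transition state would be late does not hold: the transition state is central.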